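The bonds to be broken in `COC(=O)[C@:3]12[C@@H](C3CC3)C[C@H:7]([CH:5]=[CH:8]1)[O:1][C:2]2=O>>COC(=O)[C:3]1=[CH:8][CH:5]=[CH:7]C[C@@H]1C1CC1.O=[C:2]=[O:1]` are C3-C2 and C7-O1. The step drawn here, read from left to right, is a retro-Diels-Alder loss of carbon dioxide from the bicyclic adduct of a 2-pyrone and an alkene. The reactant, `COC(=O)[C@@:3]12[CH:8]=[CH:5][C@@H:7](C[C@@H]1C1CC1)[O:1][C:2]2=O`, is a bicyclic lactone with C3 and C7 as its bridgehead atoms, and three bridges of two atoms each join them. One bridge is the carbon-carbon double bond between C8 and C5, with C8 bonded to C3 and C5 bonded to C7. The second is the lactone unit, with its carbonyl carbon C2 bonded to C3 and its ring oxygen O1 bonded to C7. The third is a saturated pair of carbons: a methine bearing a cyclopropyl group, bonded to C3, and a methylene, bonded to C7. Outside the bridges, C3 carries a methyl ester group and C7 a hydrogen atom. The right-hand side holds two molecules. One of them, `O=[C:2]=[O:1]`, is carbon dioxide, formed from the lactone unit: O1-C2 rises to a double bond. The other, `COC(=O)[C:3]1=[CH:8][CH:5]=[CH:7]C[C@@H]1C1CC1`, is a cyclohexadiene bearing the ester group, and its all-carbon ring has six atoms. In this diene, C3-C8 rises to a double bond and C5-C7 rises to a double bond, while C8-C5 drops to a single bond. The ester carbonyl carbon is bonded to C3, at one end of the diene, and the methylene is bonded to C7, at the other. C3 and C7 are drawn as stereocentres in the reactant; in the diene each is a doubly bonded carbon.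

Reaction energies are differences between the separate, relaxed molecules of the two sides; one set of geometries, optimised at B3LYP-D3(BJ)/def2-SVP, serves both levels; the energies are electronic, in the gas phase. This step's reaction energy is -11.5 kcal/mol at B3LYP-D3(BJ)/def2-SVP and -8.8 kcal/mol at ωB97M-V/def2-TZVP: the reaction energy shifts by +2.7 kcal/mol. Within the class, over 384 counted steps, the same change of level shifts the reaction energy by +1.5 kcal/mol in the median, by +0.7 kcal/mol to +2.7 kcal/mol in eight of ten; among those counted, this step lies at the upper end of that span. For a further step of this class, the class's rule gives its reaction energy at ωB97M-V/def2-TZVP as the one at B3LYP-D3(BJ)/def2-SVP plus 1.5 kcal/mol, give or take 1.2 kcal/mol, that span's farthest reach from its median; the margin is on the shift between the two levels alone, not on how accurate either level is. For this step the rule yields -11.5 kcal/mol plus 1.5 kcal/mol, that is -10.0 kcal/mol, where ωB97M-V/def2-TZVP gives -8.8 kcal/mol, 1.2 kcal/mol away, inside the margin.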